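In the reaction `CC[N:7](/[CH:6]=[N:2]/C(F)F)[C:8](C)=O>>CC/[N:7]=[CH:6]/[N:2](C(F)F)[C:8](C)=O`, N7 carries an ethyl group and an acetyl group beside its single bond to C6. The acetyl group is joined to N7 through its carbonyl carbon C8, which also bears a methyl group and the carbonyl oxygen. C6 bears one hydrogen and stands between the two nitrogens, with a single bond to N7 and a double bond to N2. N2 carries a difluoromethyl group, whose carbon bears one hydrogen and two fluorine atoms, and it has no acyl group in the reactant. The step drawn here, read from left to right, is a 1,3-shift of an acyl group between the two nitrogens of an amidine. The acetyl group is the group that changes nitrogen, and C8 is the atom at which that exchange takes place. The bond C8-N7 breaks and the new bond C8-N2 forms. In the amidine core, N7-C6 rises to a double bond and C6-N2 drops to a single bond. Reactant and product are isomers, and neither bears a formal charge. In the product `CC/[N:7]=[CH:6]/[N:2]([C:8](C)=O)C(F)F`, N2 now bears the acetyl group, the difluoromethyl group and C6, all through single bonds, and N7 now bears the ethyl group and a double bond to C6. The two barriers told here count from the reactant at its lowest located minimum; in this class one molecule passes through the saddle point; all at B3LYP-D3(BJ)/def2-SVP, geometries and harmonic frequencies too, as an ideal gas at 298.15 K and 1 atm. A Gibbs free energy of activation adds to the electronic barrier the changes in zero-point energy, thermal enthalpy and, times minus the temperature, entropy. This step's barrier is 41.5 kcal/mol in electronic energy and 39.0 kcal/mol in free energy: a correction of -2.5 kcal/mol. Taken alone the entropy term amounts to -0.3 kcal/mol; with one molecule, translation is kept and rotation nearly so, and what changes is vibration. With 86 of the class's steps counted the median correction is -1.4 kcal/mol; four in five range from -2.3 kcal/mol to -0.7 kcal/mol; the step told here lies under that range. The class's lesson for a further step: electronic barrier less 1.4 kcal/mol for the barrier in free energy; a margin of 0.9 kcal/mol covered at least four in five counted steps. Here: 41.5 kcal/mol less 1.4 kcal/mol leaves 40.1 kcal/mol, against 39.0 kcal/mol computed: 1.1 kcal/mol apart, outside the margin.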